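The question: which bonds change in `C[C:5]1=[CH:4][CH2:6][S:10](=O)(=O)[CH2:7][CH:1]=[CH:2]1>>C/[C:5]([CH:4]=[CH2:6])=[CH:2]/[CH:1]=[CH2:7].O=[S:10]=O`, and how high is the barrier of this step?

Two bonds have to be broken, C6-S10 and C7-S10, and each bond made is a second bond between carbons already joined. The step drawn here, read from left to right, is a cheletropic loss of sulfur dioxide from a 2,7-dihydrothiepine 1,1-dioxide to a hexa-1,3,5-triene whose middle double bond is cis along the chain.

The reactant is a seven-membered ring of C1, C2, C5, C4, C6, S10 and C7. S10 bears two oxygens, each drawn with a double bond, and stands between the methylene carbons C6 and C7. C4-C5 and C2-C1 are the two double bonds of the ring, joined through the single bond C5-C2. C5 carries a methyl group, while C4, C2 and C1 each carry one hydrogen.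

In the products, S10 and its two oxygens make up sulfur dioxide, and the carbons form an open chain. C6-C4 rises to a double bond, as do C5-C2 and C1-C7, while C4-C5 and C2-C1 each drop to a single bond. C6 and C7 are now the methylene ends of the chain.

In this class one molecule passes through the saddle point; level, geometries and harmonic frequencies: B3LYP-D3(BJ)/def2-SVP, gas phase; both barriers count from the reactant at its lowest located minimum. Zero-point energy is what a molecule's vibrations keep at absolute zero; a barrier takes in its change from starting point to saddle point. A correction of -2.8 kcal/mol leads from this step's barrier of 21.3 kcal/mol in electronic energy to 18.5 kcal/mol with zero-point energy. Over 109 counted steps of the class: a median correction of -2.7 kcal/mol, -3.0 kcal/mol to -2.5 kcal/mol for four in five; this step's correction lies inside that range. With 2.7 kcal/mol taken off, the electronic barrier met the barrier with zero-point energy within 0.3 kcal/mol in at least four of five counted steps; the same serves for a further step of the class. 21.3 kcal/mol less 2.7 kcal/mol leaves 18.6 kcal/mol; computed: 18.5 kcal/mol; the gap, 0.1 kcal/mol, lies inside the margin.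

How often such an estimate holds was counted on some computed cases of the class; for further cases it may hold less often.

With the geometries unchanged, a better level, ωB97M-V/def2-TZVP, gives this step an electronic barrier of 38.4 kcal/mol.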